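`C[C@H:1]1[CH2:6][C:5](c2ccc(C(F)(F)F)cc2)=[N:2]1>>C/[CH:1]=[N:2]/[C:5](c1ccc(C(F)(F)F)cc1)=[CH2:6]`

`C[C@@H:1]1[CH2:6][C:5](CC#N)=[N:2]1>>C/[CH:1]=[N:2]/[C:5](CC#N)=[CH2:6]`

One class holds both reactions shown: taken from left to right as drawn, either one is a four-electron ring opening of a 1-azetine.

The single change between the two structures is the group on C5: a 4-(trifluoromethyl)phenyl ring in the 4-(trifluoromethyl)phenyl member, a cyanomethyl group in the cyanomethyl member. On the left-hand side of each reaction stands a four-membered ring of C1, C6, C5 and N2, in which C5 and N2 share the double bond, C1 bears a methyl group and C6 is a methylene carbon. On the right-hand side of each stands an open chain, with N2 and C5 in its middle, C1 on the nitrogen side and C6 as the methylene end on the other. The changes are the same in both reactions. C6-C1 breaks, and with it the ring is gone. N2-C1 rises to a double bond. C6-C5 rises to a double bond. C5-N2 drops to a single bond. The changed group is bonded to C5 on both sides, and so it sits on an atom whose bonds change. In the 4-(trifluoromethyl)phenyl member, a ring carbon is the atom bonded to C5, and the trifluoromethyl group stands at the ring position opposite that carbon. In the cyanomethyl member, a methylene carbon is the atom bonded to C5, and the cyano group stands on that methylene carbon.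

Two reaction energies within 1.0 kcal/mol of each other are too close to call; otherwise the more negative one is named as the lower; the structures of reactants and products were optimised once, at B3LYP-D3(BJ)/def2-SVP, and their harmonic frequencies come from that level too; what is compared throughout is the reaction energy at B3LYP-D3(BJ)/def2-SVP in the gas phase; right-hand side less left-hand side, taken between the reactant and the product, each at its lowest located minimum: that is either member's reaction energy; in the zero-point-corrected energy each molecule's electronic energy is raised by the zero-point energy of its harmonic vibrations. The 4-(trifluoromethyl)phenyl member has a reaction energy of -5.0 kcal/mol in electronic energy, the cyanomethyl member one of -7.5 kcal/mol; the cyanomethyl member's reaction energy is the lower of the two, by 2.5 kcal/mol. The reaction energies in the zero-point-corrected energy are -6.2 kcal/mol (the 4-(trifluoromethyl)phenyl member) and -8.6 kcal/mol (the cyanomethyl member): the cyanomethyl member is lower in reaction energy by 2.4 kcal/mol. On paper, the cyanomethyl member's reaction forwards and the 4-(trifluoromethyl)phenyl member's backwards add up to an exchange, whose energy is the cyanomethyl member's reaction energy less the 4-(trifluoromethyl)phenyl member's. The shifts from electronic energy to the zero-point-corrected energy are -1.2 kcal/mol (the 4-(trifluoromethyl)phenyl member) and -1.1 kcal/mol (the cyanomethyl member); that takes the difference from -2.5 kcal/mol to -2.4 kcal/mol: a change of 0.1 kcal/mol. For this class the count runs over 313 pairs, which draw on 264 reactions: signs aside, the median is 0.9 kcal/mol for a reaction energy's shift and 0.2 kcal/mol for a difference's change, and 0.3 kcal/mol bounds the change in eight pairs out of ten; of 232 pairs with a lower member in electronic energy, that member is still the lower in the zero-point-corrected energy in 228, the other one in none, and the call is too close in 4; this pair is part of that count. Given a further pair from this class, the difference in the zero-point-corrected energy can be put equal to the one in electronic energy, a rule that is off by 0.3 kcal/mol or less eight times out of ten; of the 232 ranked pairs the ranking survives in 228; the 0.2 kcal/mol of a difference compares with 0.9 kcal/mol for a reaction energy on its own: at least double; whether the harmonic treatment is right in itself, these counts do not say. For this pair the rule is off by 0.1 kcal/mol, a miss within the 0.3 kcal/mol that covers eight pairs in ten; in electronic energy as in the zero-point-corrected energy, the lower reaction energy belongs to the cyanomethyl member.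

How often such an estimate holds was counted on some computed cases of the class; for further cases it may hold less often.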